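The forecaster saw the two drawn structures, the bonds that change, the level of theory and the medium; it saw no energy, no length and no bond order from the calculation. The reactant is `N=C(OC/C=C/CO)C(F)(F)F`, in labelled form `OC/[CH:2]=[CH:1]/[CH2:4][O:3][C:5](C(F)(F)F)=[NH:8]`. Its imine nitrogen N8 is doubly bonded to C5, and C5 also carries the trifluoromethyl group and the oxygen O3. O3 is bonded to the methylene carbon C4, C4 to the alkene carbon C1, and C1 is doubly bonded to C2, which bears the hydroxymethyl group. The product is `[CH2:4]=[CH:1][C@@H:2](CO)[NH:8][C:5](=[O:3])C(F)(F)F`. Reading one drawing against the other gives the changes. N8-C2 forms. O3-C4 breaks. C5-O3 rises to a double bond, and C4-C1 rises to a double bond. N8-C5 drops to a single bond, and C1-C2 drops to a single bond. The reacting atoms N8, C5, O3, C4, C1 and C2 make up a ring of six atoms at the transition state, and its shape is a chair.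

From these structures the forecaster reasoned toward a barrier, two lengths and the position of the transition state. The forecaster argued that an imidate passes into a much more stable amide, so that the step should release energy. It reasoned that the cyclic arrangement must still be gathered from loosely bound atoms, and that delocalization around the ring would repay this cost only in part. The barrier was therefore expected to be one that calls for heating. The forecaster thought that the trifluoromethyl group on C5 would draw electron density from the imidate carbon and polarize the breaking carbon-oxygen bond. To the forecaster this should loosen the breaking bond somewhat more than the forming one tightens. The hydroxymethyl group on C2 was expected to do little to the barrier. For the two lengths the forecaster pictured both bonds stretched beyond ordinary single bonds, with the forming nitrogen-carbon contact expected to be the longer of the pair. In the forecaster's view the transition state would be central.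

The geometry of the saddle point comes next, bond by bond. For reference, the bond that forms reaches an N8-C2 distance of 1.47 Å at the product end of the path. The optimised saddle point has an N8-C2 distance of 2.25 Å at the transition state. The forecast of 2.10 Å for N8-C2 came out 0.15 Å too short, which counts as a hit. The bond that breaks starts from an O3-C4 distance of 1.45 Å at the reactant end of the path. In the same chair structure the calculation finds an O3-C4 distance of 2.04 Å at the transition state. On this second length, the forecast of 1.95 Å for O3-C4 came out 0.09 Å too short, which counts as a hit.

How far has each bond come in terms of electrons shared? A convention is needed here: by bond order is meant the Wiberg bond order in the IAO basis, by charge the IAO charge, at B3LYP-D3(BJ)/def2-SVP. The two bonds of the drawn change show an N8-C2 bond order of 0.28 at the transition state and an O3-C4 bond order of 0.33. The four bonds that only change their order lie between single and double, with a C5-O3 bond order of 1.41, a C4-C1 bond order of 1.46 and an N8-C5 bond order of 1.54. The remaining one, the former alkene bond, has a C1-C2 bond order of 1.47. Expressed as progress, N8-C2 has covered 29% of the way to its product bond order, while O3-C4 has covered 63% of the way to its product bond order. As for the sequence, along the path O3-C4 changes before N8-C2, and the path has a single stage. Averaged over the pair, the two forming and breaking bonds have made 46% of their change in bond order on average at the transition state. Concerning the position of the saddle point: the blind forecast that the transition state would be central holds: the transition state is central.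

The charges on the two ends of the breaking bond can be followed as well. The oxygen goes from a charge of -0.32 e on O3 at the reactant end of the path to a charge of -0.44 e on O3 at the transition state. The methylene carbon goes from a charge of -0.05 e on C4 at the reactant end of the path to a charge of -0.10 e on C4 at the transition state.

The energies remain, and they need their convention: the level is ωB97M-V/def2-TZVP//B3LYP-D3(BJ)/def2-SVP in the gas phase and the energies are given in electronic energy, unless something else is named; a barrier is counted from the minimum at the reactant end of the path. Between the two ends the computed path has a -16.3 kcal/mol reaction energy in electronic energy between the minima at the two ends of the path at ωB97M-V/def2-TZVP//B3LYP-D3(BJ)/def2-SVP in the gas phase. The climb to the chair saddle point comes out as a barrier of 34.5 kcal/mol in electronic energy above the minimum at the reactant end of the path at ωB97M-V/def2-TZVP//B3LYP-D3(BJ)/def2-SVP in the gas phase. Against this number, the blind forecast of 26.0 kcal/mol for the barrier in electronic energy above the minimum at the reactant end of the path at ωB97M-V/def2-TZVP//B3LYP-D3(BJ)/def2-SVP in the gas phase came out 8.5 kcal/mol too low.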